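Notes to self on the hydroxyl shift in `O[CH:6]([OH:1])[N:4]1[CH2:3][O:5]1`, going to `[H]/[O+]=C\N([O-])CO`. What the forecaster could see: the two drawn structures, the list of bonds that change, and the method and medium to be used. What it could not see: any energy, any length, any bond order from the calculation.

Reading the drawing myself. The reactant has a three-membered ring made of N4, O5 and C3. N4 also carries C6, and C6 carries two hydroxyl groups, one of which is O1. In the product the small ring is gone. O5 stays on N4 with a formal negative charge, O1 now sits on C3, and the oxygen left on C6 is drawn with a formal positive charge and a double bond to C6. So C3-O5 breaks, C6-O1 breaks, and C3-O1 forms. The labelled version is `O[CH:6]([OH:1])[N:4]1[O:5][CH2:3]1>>[H]/[O+]=[CH:6]\[N:4]([O-:5])[CH2:3][OH:1]`. The reacting atoms form a ring of five atoms at the saddle point.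

Now the forecaster's line of thought. The forecaster reasoned that the ring carbon-oxygen bond would stretch and leave C3 short of electrons. It expected O1 to be well placed to be caught by C3 as that happens. The forecaster argued that the product separates charge with nothing around it to help, so the saddle point should carry charge separation too. It also reasoned that two sigma bonds would be given up for a single new one, so the climb should be costly. For the geometry, the forecaster pictured the migrating oxygen about midway between its old carbon and its new one, and that picture gave its guess for C3-O1. It expected C3-O5 to be stretched past a normal single bond but still partly intact. The forecaster assumed that making and breaking would have come equally far, so it guessed a central saddle point.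

On to the calculation, geometry to begin with. For the new bond the optimised saddle point has a C3-O1 distance of 1.72 Å at the transition state, against a C3-O1 distance of 1.41 Å at the product end of the path. The blind forecast of 2.00 Å for C3-O1 at the transition state is 0.28 Å longer than the calculated value. The ring bond starts from a C3-O5 distance of 1.40 Å at the reactant end of the path and the saddle point shows a C3-O5 distance of 2.19 Å at the transition state. On that distance, the forecast of 1.95 Å for C3-O5 is 0.24 Å shorter than the calculated value. For the third bond, C6-O1, there was no committed length; the computed values are a C6-O1 distance of 1.39 Å at the reactant end of the path and a C6-O1 distance of 1.65 Å at the transition state.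

Next question: how far has each bond come? A convention to keep in mind: bond orders are Wiberg bond orders in the IAO basis and charges are IAO charges, at B3LYP-D3(BJ)/def2-SVP. Bond by bond, C3-O5 has covered 81% of the way to its product bond order at the transition state, and C3-O1 has covered 61% of the way to its product bond order. Then C6-O1 has covered 36% of the way to its product bond order. Averaged, the three forming and breaking bonds have made 59% of their change in bond order on average. As to where the saddle point lies on the path, the blind forecast that the transition state would be central holds: the saddle point is central.

The mode that carries the molecule over the top has a single imaginary frequency of 576i cm-1, and C3-O1 makes up 59% of the stretching of the three forming and breaking bonds in the imaginary mode.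

Energies now. Convention, noted once: what follows is electronic energy at ωB97M-V/def2-TZVP on geometries from B3LYP-D3(BJ)/def2-SVP in the gas phase wherever nothing else is named, with each barrier counted from the minimum at the reactant end of the path. Between the two ends there is a 1.7 kcal/mol reaction energy in electronic energy between the minima at the two ends of the path at ωB97M-V/def2-TZVP//B3LYP-D3(BJ)/def2-SVP in the gas phase. The climb itself comes out as a barrier in electronic energy above the minimum at the reactant end of the path at ωB97M-V/def2-TZVP//B3LYP-D3(BJ)/def2-SVP in the gas phase that comes to 73.5 kcal/mol. For the height, the blind forecast of 38.0 kcal/mol for the barrier in electronic energy above the minimum at the reactant end of the path at ωB97M-V/def2-TZVP//B3LYP-D3(BJ)/def2-SVP in the gas phase lies 35.5 kcal/mol under the calculated value.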